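Two bonds have to be made in `CC(C)[C:1]#[N+:6][CH2-:7].C1CC[C:9](=[O:2])C1>>CC(C)[C:1]1=[N:6][CH2:7][O:2][C:9]12CCCC2`: C1-C9 and C7-O2. What, exactly, is joined to what? C1 is the carbon of the ylide that carries the isopropyl group, C7 is its methylene end, and N6 stands between them. C9 and O2 are the carbonyl carbon and the carbonyl oxygen of the cyclopentanone. As the new bonds close, C9-O2 drops to a single bond and C1-N6 drops from a triple to a double bond. The drawn product has a ring of five atoms, running through C1, N6, C7, O2 and C9. C9 belongs to that ring and to the carbocycle of the ketone, so it is a spiro centre. The step drawn here, read from left to right, is a 1,3-dipolar cycloaddition of a nitrile ylide to a carbonyl group.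

What has to be known before a barrier for this step can be quoted? A number on a saddle point is a number at some level, so the level has to be named. The saddle point and the minima on both sides were optimised at B3LYP-D3(BJ)/def2-SVP, in gas phase. Two further levels, B3LYP/6-31G(d) and PBE0-D3(BJ)/def2-TZVP, are single points on those geometries. That leaves open questions. What does each of the two levels do to the barrier? And how high is the barrier at each level?

Unless something else is named, barriers are counted from the separated molecules and given in electronic energy, in the gas phase, at B3LYP-D3(BJ)/def2-SVP. The names suggest an order: the level whose name opens as the geometry's own does comes up next, and the remaining one after it. With B3LYP-D3(BJ)/def2-SVP as the reference, B3LYP/6-31G(d)//B3LYP-D3(BJ)/def2-SVP gives a barrier, counted from the separated molecules, that is 6.9 kcal/mol higher, in electronic energy in the gas phase. Now the second single point. With B3LYP-D3(BJ)/def2-SVP as the reference, PBE0-D3(BJ)/def2-TZVP//B3LYP-D3(BJ)/def2-SVP moves the barrier, counted from the separated molecules, by no more than 0.5 kcal/mol, in electronic energy in the gas phase: the two values count as about the same.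

A difference is still a difference, and a sceptic asks for the heights as well. The step has a 3.3 kcal/mol barrier at B3LYP-D3(BJ)/def2-SVP in the gas phase, in electronic energy, above the separated molecules. Next in the order stands a 10.2 kcal/mol barrier at B3LYP/6-31G(d)//B3LYP-D3(BJ)/def2-SVP in the gas phase, in electronic energy, above the separated molecules. The third height is a 3.8 kcal/mol barrier at PBE0-D3(BJ)/def2-TZVP//B3LYP-D3(BJ)/def2-SVP in the gas phase, in electronic energy, above the separated molecules.

One question remains, and it concerns the two ends of the path: what separates the ylide and the ketone from the spiro product? The reaction has a reaction energy of -52.3 kcal/mol at B3LYP-D3(BJ)/def2-SVP in the gas phase, in electronic energy, between the separate, relaxed molecules of the two sides. The next level brings a reaction energy of -46.9 kcal/mol at B3LYP/6-31G(d)//B3LYP-D3(BJ)/def2-SVP in the gas phase, in electronic energy, between the separate, relaxed molecules of the two sides. The order closes with a reaction energy of -57.2 kcal/mol at PBE0-D3(BJ)/def2-TZVP//B3LYP-D3(BJ)/def2-SVP in the gas phase, in electronic energy, between the separate, relaxed molecules of the two sides.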